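Read the starting diene `C/C=[C:8](N)/[C:9](=[CH:2]\C)[NH2:6]` from its middle. C8 and C9 are joined to each other, and each carries an amino group; the nitrogen on C9 is N6. Each of the two carbons is also double-bonded to a carbon that bears a hydrogen and a methyl group, and on the C9 side that carbon is C2. In the product `C/C=[C:8](\N)[CH:2](C)[C-:9]=[NH2+:6]` the aminoalkenyl group built on C8 has left C9 and sits on C2. So C8-C2 forms and C9-C8 breaks in the same step. As drawn, C9-C2 drops to a single bond and C9-N6 rises to a double bond. C9 is left with two neighbours and a formal negative charge, and N6 takes the formal positive charge. At the saddle point C8, C9 and C2 make up a three-membered ring of reacting atoms, while N6 stands outside it on C9.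

A shift of a carbon group that ends in a charge-separated product raises plain questions. How high is the barrier? How many kcal/mol lie between one level of theory and the next for this saddle point? And what does the product cost against the diene?

A word on bookkeeping comes before any energy: barriers are counted from the minimum at the reactant end of the path; unless something else is named they are given in electronic energy, in the gas phase, at B3LYP-D3(BJ)/def2-SVP. For the barrier, on the geometries optimised at B3LYP-D3(BJ)/def2-SVP, the saddle point's and those of the minima on both sides, the barrier in electronic energy above the minimum at the reactant end of the path in the gas phase comes to 73.0 kcal/mol at B3LYP-D3(BJ)/def2-SVP, 72.7 kcal/mol at B3LYP/def2-SVP and 72.7 kcal/mol at ωB97M-V/def2-TZVP.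

The product end of the path comes next. The geometry's own level yields a reaction energy in electronic energy between the minima at the two ends of the path at B3LYP-D3(BJ)/def2-SVP in the gas phase that comes to 34.1 kcal/mol. With the dispersion term left off, the calculation has a reaction energy in electronic energy between the minima at the two ends of the path at B3LYP/def2-SVP//B3LYP-D3(BJ)/def2-SVP in the gas phase that comes to 33.8 kcal/mol. The third level returns a reaction energy in electronic energy between the minima at the two ends of the path at ωB97M-V/def2-TZVP//B3LYP-D3(BJ)/def2-SVP in the gas phase that comes to 31.0 kcal/mol.

Now the barrier shifts against the geometry's own level, in the same order. In electronic energy in the gas phase, the change from B3LYP-D3(BJ)/def2-SVP to B3LYP/def2-SVP//B3LYP-D3(BJ)/def2-SVP moves the barrier, counted from the minimum at the reactant end of the path, by 0.2 kcal/mol, which counts as about the same. In electronic energy in the gas phase, the change from B3LYP-D3(BJ)/def2-SVP to ωB97M-V/def2-TZVP//B3LYP-D3(BJ)/def2-SVP moves the barrier, counted from the minimum at the reactant end of the path, by 0.3 kcal/mol, which counts as about the same.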